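`Cl[C:6]1=[CH:5]C[CH:2]=[CH:1]1.O=[N+]([O-])[C:3]#[C:8]C(F)(F)F`

How high is the barrier of this step, and how does the number depend on the kind of energy and the starting point of the count?

A nitro group sits on C3 and a trifluoromethyl group on C8, the two carbons of the triple bond, and a chlorine sits on C6, next to the reacting carbon C5, in the reaction as drawn: `Cl[C:6]1=[CH:5]C[CH:2]=[CH:1]1.O=[N+]([O-])[C:3]#[C:8]C(F)(F)F>>O=[N+]([O-])[C:3]1=[C:8](C(F)(F)F)[C@H:5]2C[C@@H:2]1[CH:1]=[C:6]2Cl`. Two bonds form, C5-C8 and C2-C3; C6-C1 rises to a double bond, while C5-C6 and C1-C2 drop to a single bond and C3-C8 drops from a triple to a double bond. As drawn, from left to right, this step is a Diels-Alder reaction with an alkyne as the dienophile.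

The forecaster reasoned that the nitro and trifluoromethyl groups would pull electron density out of the triple bond. It reasoned that the five-membered ring should hold the ends of the diene in a good position. The forecaster judged that the chlorine on C6 would weaken the diene only mildly. The forecaster concluded that this orbital match should ease the barrier. The forecaster reasoned that turning pi bonds into new sigma bonds should make the step strongly downhill.

What follows is electronic energy at ωB97M-V/def2-TZVP on geometries from B3LYP-D3(BJ)/def2-SVP in the gas phase, with each barrier counted from the separated molecules, wherever nothing else is named. For this saddle point the calculation gives a barrier of 4.2 kcal/mol at ωB97M-V/def2-TZVP//B3LYP-D3(BJ)/def2-SVP in the gas phase, in electronic energy, above the separated molecules. The blind forecast of 12.0 kcal/mol for the barrier in electronic energy above the separated molecules at ωB97M-V/def2-TZVP//B3LYP-D3(BJ)/def2-SVP in the gas phase came out 7.8 kcal/mol too high.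

Now the kind of energy, beginning from that bare electronic value. Zero-point energy comes next, with a barrier of 5.3 kcal/mol at ωB97M-V/def2-TZVP//B3LYP-D3(BJ)/def2-SVP in the gas phase, in electronic energy with zero-point energy, above the separated molecules. The enthalpy of activation is the heat content of the saddle point minus that of the starting molecules. In those terms the saddle point stands at a barrier of 5.0 kcal/mol at ωB97M-V/def2-TZVP//B3LYP-D3(BJ)/def2-SVP in the gas phase, in enthalpy, above the separated molecules. Turning to free energy, going from electronic energy to free energy (harmonic, 1 atm) at B3LYP-D3(BJ)/def2-SVP in the gas phase raises the barrier, counted from the separated molecules, by 14.7 kcal/mol. The harmonic treatment comes to a barrier of 18.9 kcal/mol at ωB97M-V/def2-TZVP//B3LYP-D3(BJ)/def2-SVP in the gas phase, in free energy (harmonic, 1 atm), above the separated molecules. With the low modes after Grimme the count arrives at a barrier of 19.6 kcal/mol at ωB97M-V/def2-TZVP//B3LYP-D3(BJ)/def2-SVP in the gas phase, in free energy (low modes after Grimme, 1 atm), above the separated molecules. A change of standard state leaves a barrier of 17.7 kcal/mol at ωB97M-V/def2-TZVP//B3LYP-D3(BJ)/def2-SVP in the gas phase, in free energy (low modes after Grimme, 1 M), above the separated molecules. The harmonic counterpart is a barrier of 17.0 kcal/mol at ωB97M-V/def2-TZVP//B3LYP-D3(BJ)/def2-SVP in the gas phase, in free energy (harmonic, 1 M), above the separated molecules.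

The other zero is the complex of the two partners. Counted that way, the calculation has a barrier of 10.8 kcal/mol at ωB97M-V/def2-TZVP//B3LYP-D3(BJ)/def2-SVP in the gas phase, in electronic energy, above the complex of the two partners. With the low modes after Grimme the same zero carries a barrier of 12.3 kcal/mol at ωB97M-V/def2-TZVP//B3LYP-D3(BJ)/def2-SVP in the gas phase, in free energy (low modes after Grimme, 1 atm), above the complex of the two partners. The distance between the two zeros has a figure of its own. Counted from the complex of the two partners the barrier in electronic energy at B3LYP-D3(BJ)/def2-SVP in the gas phase is 9.3 kcal/mol higher than counted from the separated molecules. One caution: in a basis of this size each partner borrows the other's basis functions once the two are close, which lowers the complex and the transition state by a few kcal/mol against the separated molecules (basis-set superposition).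

Where the step leads is the last question. The product is `O=[N+]([O-])C1=C(C(F)(F)F)[C@H]2C[C@@H]1C=C2Cl`. The step has a -58.0 kcal/mol reaction energy at ωB97M-V/def2-TZVP//B3LYP-D3(BJ)/def2-SVP in the gas phase, in electronic energy, between the separate, relaxed molecules of the two sides. The blind forecast of -42.0 kcal/mol for the reaction energy in electronic energy between the separate, relaxed molecules of the two sides at ωB97M-V/def2-TZVP//B3LYP-D3(BJ)/def2-SVP in the gas phase came out 16.0 kcal/mol too high. The path also has a -51.0 kcal/mol reaction energy at ωB97M-V/def2-TZVP//B3LYP-D3(BJ)/def2-SVP in the gas phase, in electronic energy, between the minima at the two ends of the path. The geometry method gives a -48.0 kcal/mol reaction energy at B3LYP-D3(BJ)/def2-SVP in the gas phase, in electronic energy, between the minima at the two ends of the path.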